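Take `Fc1cccc([C@@H:2]2[CH2:6][C@@H:4]3[CH:3]=[CH:11][C@H:5]2[CH:7]=[CH:10]3)c1>>Fc1cccc([CH:2]=[CH2:6])c1.[cH:4]1[cH:3][cH:11][cH:5][cH:7][cH:10]1` and ask what sits on the reacting atoms. C2 bears one hydrogen and a phenyl ring with a fluorine meta to the point of attachment, and its neighbour C6 is a methylene carbon. As drawn, from left to right, this step is a retro-Diels-Alder loss of an alkene from a bicyclooctadiene to an arene.

Which atoms make up the bicyclic core of `Fc1cccc([C@@H:2]2[CH2:6][C@H:4]3[CH:10]=[CH:7][C@@H:5]2[CH:11]=[CH:3]3)c1`? You have two bridgeheads, C4 and C5, each with one hydrogen. Three bridges of two carbons run between them. In one, C3 stands on C4 and C11 on C5, with a double bond C3-C11. In another, C10 stands on C4 and C7 on C5, with a double bond C7-C10. The third bridge is the saturated pair C6 and C2, with C6 bonded to C4 and C2 bonded to C5.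

Which bonds break? C4-C6 breaks and C5-C2 breaks, and these are the two bonds that tie the saturated bridge to the bridgeheads. What is new in the products? C2-C6 rises to a double bond, which gives the vinyl group of `[CH2:6]=[CH:2]c1cccc(F)c1`: C2 now bears the fluorophenyl ring and one hydrogen, and C6 is a terminal methylene. The other six carbons, C4, C3, C11, C5, C7 and C10, form the new ring of `c1ccccc1`, where each bears one hydrogen.

Geometries from B3LYP-D3(BJ)/def2-SVP; on them electronic energies in the gas phase, barriers from the reactant at its lowest located minimum. The barrier of this step: 24.6 kcal/mol at B3LYP/def2-SVP; 23.6 kcal/mol at B3LYP-D3(BJ)/def2-SVP; the move, -1.0 kcal/mol. The class's own record, 124 steps computed alike: a median move of -1.1 kcal/mol, eight of ten from -1.5 kcal/mol to -0.8 kcal/mol: this step lies inside that span. A next step of this class computed alike: its barrier at B3LYP/def2-SVP plus the class's median, give or take 0.4 kcal/mol, is what to expect at B3LYP-D3(BJ)/def2-SVP: it held in eight of ten or more of these steps. Left as it stands, this step's 24.6 kcal/mol at B3LYP/def2-SVP lies 1.0 kcal/mol from its barrier at B3LYP-D3(BJ)/def2-SVP; the sum with the median, 23.5 kcal/mol, is 0.1 kcal/mol off, within the allowance. This step is itself among the 124 steps counted. With the geometries unchanged, a better level, ωB97M-V/def2-TZVP, gives this step a barrier of 31.8 kcal/mol.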